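`N#CC[C@@H:6]1[CH2:1][C@H:3]2[CH:10]=[CH:5][C@@H:8]1[CH:11]=[CH:2]2`

Look at the drawn structure with me. C6 carries a methylene group, and that methylene carries the cyano group. Its neighbour C1 is a bare methylene. C3 and C8 are the two bridgeheads, and each stands next to two carbon-carbon double bonds, C10-C5 and C11-C2. Here is the step: `N#CC[C@@H:6]1[CH2:1][C@H:3]2[CH:10]=[CH:5][C@@H:8]1[CH:11]=[CH:2]2>>N#CC[CH:6]=[CH2:1].[cH:3]1[cH:10][cH:5][cH:8][cH:11][cH:2]1`. The step drawn here, read from left to right, is a retro-Diels-Alder loss of an alkene from a bicyclooctadiene to an arene.

What must change? Two bonds break, C3-C1 and C8-C6. C6-C1 rises to a double bond, and the six carbons C3, C10, C5, C8, C11 and C2 end up as the benzene ring. So what is still open? How high is the saddle point between the two ends? Does that number move when you change the kind of energy? Does it move when you change the level of theory? And where does the step end up?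

Let us fix the terms: unless something else is named, an energy here is an electronic energy at ωB97M-V/def2-TZVP on geometries from B3LYP-D3(BJ)/def2-SVP in the gas phase and a barrier is counted from the reactant at its lowest located minimum. The saddle point carries a barrier of 35.6 kcal/mol at ωB97M-V/def2-TZVP//B3LYP-D3(BJ)/def2-SVP in the gas phase, in electronic energy, above the reactant at its lowest located minimum.

Now change the kind of energy, one term at a time. Zero-point energy is the vibrational energy that a molecule keeps even in its lowest vibrational state. Include it and you reach a barrier of 33.0 kcal/mol at ωB97M-V/def2-TZVP//B3LYP-D3(BJ)/def2-SVP in the gas phase, in electronic energy with zero-point energy, above the reactant at its lowest located minimum. What about enthalpy? Here you find a barrier of 33.4 kcal/mol at ωB97M-V/def2-TZVP//B3LYP-D3(BJ)/def2-SVP in the gas phase, in enthalpy, above the reactant at its lowest located minimum. And free energy? The harmonic treatment shows a barrier of 32.7 kcal/mol at ωB97M-V/def2-TZVP//B3LYP-D3(BJ)/def2-SVP in the gas phase, in free energy (harmonic, 1 atm), above the reactant at its lowest located minimum. What of the low modes? Their treatment brings a barrier of 32.7 kcal/mol at ωB97M-V/def2-TZVP//B3LYP-D3(BJ)/def2-SVP in the gas phase, in free energy (low modes after Grimme, 1 atm), above the reactant at its lowest located minimum. Then comes the standard state. Change it, and the harmonic treatment shows a barrier of 32.7 kcal/mol at ωB97M-V/def2-TZVP//B3LYP-D3(BJ)/def2-SVP in the gas phase, in free energy (harmonic, 1 M), above the reactant at its lowest located minimum. The low-mode treatment, in that standard state, shows a barrier of 32.7 kcal/mol at ωB97M-V/def2-TZVP//B3LYP-D3(BJ)/def2-SVP in the gas phase, in free energy (low modes after Grimme, 1 M), above the reactant at its lowest located minimum.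

Now hold the geometries still and change the level of theory. Side by side, one set of structures, the saddle point and the minima on both sides as optimised at B3LYP-D3(BJ)/def2-SVP, gives a barrier in electronic energy above the reactant at its lowest located minimum in the gas phase of 28.6 kcal/mol at B3LYP-D3(BJ)/def2-SVP, 32.9 kcal/mol at M06-2X/6-311+G(d,p), 34.7 kcal/mol at PBE0-D3(BJ)/def2-SVP, 35.6 kcal/mol at ωB97X-D/def2-TZVP and 35.6 kcal/mol at ωB97M-V/def2-TZVP. How does each one stand against the level that made the geometries? Going from B3LYP-D3(BJ)/def2-SVP to M06-2X/6-311+G(d,p)//B3LYP-D3(BJ)/def2-SVP, in electronic energy in the gas phase, raises the barrier, counted from the reactant at its lowest located minimum, by 4.3 kcal/mol. Next, going from B3LYP-D3(BJ)/def2-SVP to PBE0-D3(BJ)/def2-SVP//B3LYP-D3(BJ)/def2-SVP, in electronic energy in the gas phase, raises the barrier, counted from the reactant at its lowest located minimum, by 6.1 kcal/mol. And going from B3LYP-D3(BJ)/def2-SVP to ωB97X-D/def2-TZVP//B3LYP-D3(BJ)/def2-SVP, in electronic energy in the gas phase, raises the barrier, counted from the reactant at its lowest located minimum, by 7.0 kcal/mol.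

Where does the step lead? The reaction has a reaction energy of -3.6 kcal/mol at ωB97M-V/def2-TZVP//B3LYP-D3(BJ)/def2-SVP in the gas phase, in electronic energy, between the minima at the two ends of the path. The step also shows a reaction energy of -9.2 kcal/mol at B3LYP-D3(BJ)/def2-SVP in the gas phase, in electronic energy, between the minima at the two ends of the path.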